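The bonds to be made and broken carry their atom labels in the reaction as drawn: `C/[N:9]=[CH:8]/[O:4][C:2](=O)c1ccncc1>>C[N:9]([CH:8]=[O:4])[C:2](=O)c1ccncc1`. The step drawn here, read from left to right, is a Mumm rearrangement. N9-C2 has to be made and O4-C2 has to be broken. The two bonds at C8 change as well: C8-O4 rises to a double bond and C8-N9 drops to a single bond. A synthetic chemist can read the starting material from left to right as a short chain ending in a pyridine ring. A methyl group sits on N9, and N9 is joined to C8 by a double bond. C8 carries one hydrogen and a single bond to O4. O4 links on to C2, the carbon of a carbonyl group. The oxygen of that carbonyl group has no label, and its bond to C2 stands outside the list of changes. The third substituent on C2 is the pyridine ring, a six-membered ring with one nitrogen. It is attached through the ring carbon that lies three bonds from the ring nitrogen in either direction, and it bears no other substituent. The step takes one molecule to one molecule: C2 leaves O4 and ends up on N9. In the product, N9 bears three carbons: the methyl carbon, C8 and C2. C8 is now a formyl carbon, with its hydrogen and a double bond to O4. C2 keeps its carbonyl oxygen and the pyridine ring. No ring forms or opens in this step, and no bond to hydrogen changes. Electronic energies in the gas phase, barriers from the reactant at its lowest located minimum; both levels on geometries from B3LYP-D3(BJ)/def2-SVP. The barrier of this step: 26.6 kcal/mol at M06-2X/def2-TZVP; 23.8 kcal/mol at ωB97M-V/def2-TZVP; the move, -2.8 kcal/mol. Its class, 110 steps computed alike, has a median of -2.6 kcal/mol for that change, with eight of ten from -2.9 kcal/mol to -2.1 kcal/mol: this step lies inside that span. What to allow for on a next step of this class computed alike: 0.5 kcal/mol around the barrier at M06-2X/def2-TZVP with the class's median added, as in eight of ten or more of these steps. On this step itself 26.6 kcal/mol with the median added gives 24.0 kcal/mol, 0.2 kcal/mol from the 23.8 kcal/mol at ωB97M-V/def2-TZVP: within that allowance; with nothing added the two barriers lie 2.8 kcal/mol apart; this step is itself among the 110 steps counted.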